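What separates the barrier of the step `CC(C)[CH:8](C)[NH2:5].O=[C:1]=[NH:2]>>[H]/[N:5]=[C:8](\C)C(C)C.O=[CH:1][NH2:2]` in two kinds of calculation, where does this step stand among its like, and what allowance does that give for a next step of the class? On the left, C8 of the primary amine `CC(C)[CH:8](C)[NH2:5]` bears a methyl group, an isopropyl group, H8 and the amino nitrogen N5; N5 bears H5 and one further hydrogen. Its partner `[NH:2]=[C:1]=O`, isocyanic acid, has C1 doubly bonded to the oxygen and to N2, and N2 bears one hydrogen. The steps classed with this one are steps that start from two molecules, taken from a public data set and computed anew; they share one pattern of bonds with it: a carbon-hydrogen bond forms, a hydrogen-nitrogen bond forms, a carbon-hydrogen bond breaks, a hydrogen-nitrogen bond breaks, a carbon-nitrogen single bond becomes a double bond and a carbon-nitrogen double bond becomes a single bond. For the class it counts which bonds change and which of them share an atom, nothing else in the molecules; no member has more than 9 non-hydrogen atoms. The amine gives up two hydrogens from neighbouring atoms, and isocyanic acid takes both across its carbon-nitrogen double bond. C8-H8 breaks and C1-H8 forms, which carries H8 from carbon to carbon; N5-H5 breaks and N2-H5 forms, which carries H5 from nitrogen to nitrogen. C8-N5 rises to a double bond and N2-C1 drops to a single bond. At the saddle point the reacting atoms form a ring of six atoms: C1, H8, C8, N5, H5 and N2. What is new in the imine `[H]/[N:5]=[C:8](\C)C(C)C` is N5 with a single hydrogen on it; what is new in formamide `[NH2:2][CH:1]=O` is the former H8 on C1 and an amino group at N2, with the former H5 beside the hydrogen N2 already bore. Gas phase, electronic energies, barriers from the separated molecules; the geometries come from B3LYP-D3(BJ)/def2-SVP. -5.8 kcal/mol: by so much this step's barrier moves from B3LYP/def2-SVP, 34.4 kcal/mol, to B3LYP-D3(BJ)/def2-SVP, 28.6 kcal/mol. For that change the class's median is -5.6 kcal/mol over 33 steps computed alike; eight of ten lie between -6.7 kcal/mol and -4.8 kcal/mol; this step lies inside that span. Take the barrier at B3LYP/def2-SVP of a next step computed alike and add the median of its class; the barrier at B3LYP-D3(BJ)/def2-SVP should lie within 1.1 kcal/mol of that: eight of ten or more of the counted steps lay inside. With nothing added this step's barrier at B3LYP/def2-SVP lies 5.8 kcal/mol from the one at B3LYP-D3(BJ)/def2-SVP; the class's median brings it to 28.8 kcal/mol, which is 0.2 kcal/mol off: within the allowance. This step is one of the 33 steps counted.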